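Bonds to keep track of, straight from `FC(F)(F)c1ccc([N:5]=[N+:8]=[N-:4])cc1.C1CC1[CH:3]=[CH2:1]>>FC(F)(F)c1ccc([N:5]2[N:8]=[N:4][CH2:1][C@@H:3]2C2CC2)cc1`: N5-C3 and N4-C1 are the two new ones, N5-N8 drops to a single bond, C3-C1 drops to a single bond, and no bond is lost outright. N4-N8 is drawn double on both sides of the arrow.

Left of the arrow stand two molecules. One is an aryl azide: a benzene ring carrying the chain N5, N8, N4, with N5 attached to the ring, N8 formally positive in the middle and N4 formally negative at the free end. The trifluoromethyl group sits para to N5 on that ring. The other is an alkene with a cyclopropyl group on it: C3 is the alkene carbon that holds one hydrogen and the cyclopropyl ring, and C1 is a bare methylene end.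

As drawn, from left to right, this step is a 1,3-dipolar cycloaddition of an azide to an alkene.

Now the step itself, atom by atom. N5, the nitrogen with the aryl group, ends up bonded to C3, the carbon with the cyclopropyl group. N4, the free end of the azide, ends up bonded to C1, the methylene end. N8 bonds to neither carbon and stays between N5 and N4. The reacting atoms form a ring of five atoms at the saddle point. In the product a ring runs from N5 through N8, N4, C1 and C3 and back to N5.

Checking each atom in the product: N5 has three single bonds, to the aryl ring, to N8 and to C3. N8 and N4 are joined by the double bond, and the formal charges of the azide are gone. C1 is a methylene group between N4 and C3. C3 holds its hydrogen, the cyclopropyl group, N5 and C1, and it is drawn with a defined configuration.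

The three-membered cyclopropyl ring comes through as drawn, and so does the benzene ring with its trifluoromethyl group. What sits at the reacting atoms, then: the aryl group on N5, the cyclopropyl group and one hydrogen on C3, two hydrogens on C1, and no substituent on N8 or N4.

Energies are electronic, at B3LYP-D3(BJ)/def2-SVP in the gas phase, counted from the complex of the two partners; how far a bond has come means the share made of its change in Wiberg bond order between the path's two ends. 18.5 kcal/mol is the barrier, -21.0 kcal/mol the reaction energy. The saddle point in numbers: N5-C3 2.24 Å (bond order 0.27) and N4-C1 2.08 Å (bond order 0.40). On the mean the two forming bonds have come 35% of their way at the saddle point; the 434 steps of its class computed alike show a median of 35%, eight of ten between 26% and 39%: this step lies inside that span. These steps split at their median reaction energy, -21.0 kcal/mol: the more downhill half has its saddle points at a median of 34%, the other half at 37%: in this class the bonds have come less far at the saddle points of the more downhill steps; this step is of the more downhill half. Three classes computed alike, in the order of their median reaction energies, each with that median and with the median of how far the bonds have come at its saddle points: a 1,3-dipolar cycloaddition of an azomethine ylide to an alkene, 258 steps: -43.0 kcal/mol, 27%; this step's class, 434 steps: -21.0 kcal/mol, 35%; a four-electron ring opening of a 1-azetine, 284 steps: -6.2 kcal/mol, 46%.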